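The forecaster could see the structures, the bonds that change, the level and the medium. It could see no number of the calculation. The reaction as drawn is `CC(=O)[CH:8]=[N+:5]=[N-:4].C[C:2](C1CCC1)=[CH2:6]>>CC(=O)[C@@H:8]1[N:5]=[N:4][C@:2](C)(C2CCC2)[CH2:6]1`. As drawn, from left to right, this step is a 1,3-dipolar cycloaddition of a diazo compound to an alkene. Partner A is `CC(=O)[CH:8]=[N+:5]=[N-:4]`, which bears N4, N5 and C8, and partner B is `[CH2:6]=[C:2](C)C1CCC1`, which bears C2 and C6.

What do the structures show? C8 carries an acetyl group and ends the chain that runs through N5 to N4. C2 carries a methyl group and a cyclobutyl ring, and C6 is a methylene end. C8-C6 forms, and N4-C2 forms. C8-N5 drops to a single bond. C6-C2 drops to a single bond. The product holds a five-membered ring.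

How would the two partners meet? The forecaster reasoned that the acetyl group would lower the accepting orbital of partner A. It reasoned that the methyl and cyclobutyl groups would raise the donating orbital of partner B. The main interaction should then be partner B donating into partner A. The forecaster expected the largest orbital lobes on C6 and C8, which should put C8-C6 well ahead of N4-C2. It argued that C2 would be becoming a quaternary carbon with a cyclobutyl ring on it, and that this should push N4-C2 out further.

What would that mean for the saddle point? Both forming bonds should be long, with the carbon-carbon one the shorter of the two. The forecaster expected an early transition state. It also expected a barrier raised somewhat by the two groups on C2.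

Now the energy. Energies are given in electronic energy with zero-point energy at ωB97M-V/def2-TZVP//B3LYP-D3(BJ)/def2-SVP in the gas phase and a barrier is counted from the separated molecules, unless something else is named. The calculation gives a 15.9 kcal/mol barrier at B3LYP-D3(BJ)/def2-SVP in the gas phase, in electronic energy, above the separated molecules. The figure that carries the zero-point energy is a 22.4 kcal/mol barrier at ωB97M-V/def2-TZVP//B3LYP-D3(BJ)/def2-SVP in the gas phase, in electronic energy with zero-point energy, above the separated molecules. The blind forecast of 17.0 kcal/mol for the barrier in electronic energy with zero-point energy above the separated molecules at ωB97M-V/def2-TZVP//B3LYP-D3(BJ)/def2-SVP in the gas phase came out 5.4 kcal/mol too low.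

What does reaching the saddle point cost each partner? On that question, the electronic distortion energy of partner B at B3LYP-D3(BJ)/def2-SVP in the gas phase, 9.8 kcal/mol, is smaller than that of partner A, 25.1 kcal/mol. Facing those costs stands an electronic interaction energy of -18.9 kcal/mol between the two distorted partners at the transition state at B3LYP-D3(BJ)/def2-SVP in the gas phase.

And what comes back by the end of the step? Between the two sides lies a reaction energy of -29.0 kcal/mol at ωB97M-V/def2-TZVP//B3LYP-D3(BJ)/def2-SVP in the gas phase, in electronic energy with zero-point energy, between the separate, relaxed molecules of the two sides.

Where do the new bonds stand at the saddle point? Take the carbon-carbon contact: the optimised structure has C8-C6 at 2.23 Å at the transition state. The forecast of 2.22 Å for C8-C6 came out 0.01 Å too short, which counts as a hit. For the nitrogen-carbon contact, the calculation has N4-C2 at 2.18 Å. The forecast of 2.60 Å for N4-C2 came out 0.42 Å too long. The product has C8-C6 at 1.53 Å at the product end of the path and N4-C2 at 1.50 Å.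

The charges are IAO charges and the bond orders are of Wiberg's kind, in the IAO basis, at B3LYP-D3(BJ)/def2-SVP. How far have the forming bonds come? The computed structure carries a bond order of 0.37 for C8-C6 at the transition state and a bond order of 0.33 for N4-C2. Inside the two partners it has a bond order of 1.22 for C8-N5, a bond order of 1.50 for C6-C2 and a bond order of 2.27 for N5-N4. C8-C6 has made 36% of its change in bond order, and N4-C2 has made 35% of its change in bond order. On average the two forming bonds stand at 36% of their change in bond order. The blind forecast that the transition state would be early holds: this is an early transition state.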